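`c1ccc([C@@H:7]([CH:1]=[CH2:8])[S:2][C:3]#[N:6])nc1`

The ring in which the bonds change has six atoms, C7, S2, C3, N6, C8 and C1, and the reaction runs `c1ccc([C@@H:7]([CH:1]=[CH2:8])[S:2][C:3]#[N:6])nc1>>c1ccc(/[CH:7]=[CH:1]/[CH2:8][N:6]=[C:3]=[S:2])nc1`. The starting molecule is a thiocyanate on a stereogenic carbon. C7 carries one hydrogen, a pyridine ring joined through the ring carbon next to the ring nitrogen, the sulfur S2 and a vinyl group, whose inner carbon is C1 and whose methylene end is C8. S2 is bonded on to the cyano group, with C3 as its carbon and N6 as its nitrogen. In a single step N6-C8 forms at the methylene end of the vinyl group and S2-C7 breaks at the stereogenic carbon. C3-S2 rises to a double bond and N6-C3 drops to a double bond, and the product is an isothiocyanate. C7-C1 rises to a double bond, drawn in the (E) form with the pyridine ring on C7, and C1-C8 drops to a single bond, which leaves C8 a methylene group bearing N6. The stereogenic centre at C7 is gone.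

The numbers of 35 reactions of our own computing, each, as drawn, a [3,3]-sigmatropic rearrangement of an allylic cyanate or thiocyanate to an isocyanate or isothiocyanate, stand together on a card (a summary in numbers, counted over reactions of one class) of this reaction's class; they all start from an allyl thiocyanate; where a reaction has more than one path, the card counts the one that forms the new stereogenic double bond in the (E) form. Measured from the minimum at the reactant end of the path, every barrier here is an electronic energy at ωB97M-V/def2-TZVP//B3LYP-D3(BJ)/def2-SVP in the gas phase. 22.8 kcal/mol is the card's median barrier, and 22.5 kcal/mol to 25.4 kcal/mol holds eight of ten of its barriers. The card checks itself: one member is left out and estimated by the median of the rest, and so each in turn; the mean miss is 1.0 kcal/mol, and for 74% of the members the estimate comes within two kcal/mol. Estimated from the other members alone, this reaction's barrier is 22.8 kcal/mol. 23.3 kcal/mol is the barrier from this reaction's own calculation. This reaction's barrier falls inside the span of eight of ten of the card's barriers. The estimate missed by 0.5 kcal/mol, too low; that is smaller than the card's mean error of 1.0 kcal/mol. At the saddle point, N6-C8 spans 2.16 Å to 2.25 Å over the card's middle eight tenths, is estimated at 2.24 Å and calculated at 2.25 Å; S2-C7 spans 2.60 Å to 2.69 Å over the card's middle eight tenths, is estimated at 2.65 Å and calculated at 2.66 Å.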